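`O=[C:8]1[O:3][C@H:10]2[CH:6]=[CH:2][C@:4]1(F)[CH:5]=[C:9]2c1cccs1`

How does the group on C4 bear on the barrier to losing carbon dioxide from these bridged lactones, and which other quantity changes from member to member along with that barrier?

The fluoro member is drawn as `O=[C:8]1[O:3][C@H:10]2[CH:6]=[CH:2][C@:4]1(F)[CH:5]=[C:9]2c1cccs1`. C4 carries the varied group, here fluorine, and it is joined to C2, C5 and C8, so it is a bridgehead without a hydrogen. The other bridgehead, C10, carries a hydrogen and O3, and it is joined to C6 and C9. The carbonyl carbon C8 stands between C4 and O3. Next to C10 stands C9, which bears the thienyl group and is double-bonded to C5. The second double bond of the drawing lies between C2 and C6, so each bridgehead is flanked by two alkene carbons. The ring of carbons in the drawing has six members, and a two-atom bridge of the lactone spans it. That bridge is C8 and O3, running from C4 to C10.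

All four members react in the same way, drawn here for the fluoro member: `O=[C:8]1[O:3][C@H:10]2[CH:6]=[CH:2][C@:4]1(F)[CH:5]=[C:9]2c1cccs1>>O=[C:8]=[O:3].F[c:4]1[cH:2][cH:6][cH:10][c:9](-c2cccs2)[cH:5]1`. Two bonds break: the carbon-carbon bond C4-C8, which joins the carbonyl carbon to the bridgehead with the varied group, and the carbon-oxygen bond C10-O3, which joins the ring oxygen to the bridgehead with the hydrogen. Each of them thus ends on a bridgehead and on an atom of the bridge. O3-C8 rises to a double bond as the bridge leaves. The bridge departs as carbon dioxide, `O=C=O`, and the six carbons remain as the benzene ring of `F[c:4]1[cH:2][cH:6][cH:10][c:9](-c2cccs2)[cH:5]1`. The thienyl group stays on C9 and the varied group stays on C4, with C5 between these two carbons.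

What differs is the group on C4 alone. It sits directly on one of the breaking bonds, C4-C8, and it stands across the ring from C10. The other reactants are the chloro member, `O=[C:8]1[O:3][C@@H:10]2[CH:6]=[CH:2][C@@:4]1(Cl)[CH:5]=[C:9]2c1cccs1`, the methoxy member, `CO[C@:4]12[CH:2]=[CH:6][C@H:10]([O:3][C:8]1=O)[C:9](c1cccs1)=[CH:5]2`, and the methyl member, `C[C@:4]12[CH:2]=[CH:6][C@H:10]([O:3][C:8]1=O)[C:9](c1cccs1)=[CH:5]2`. By the atom attached to C4 the members fall into three groups: the fluoro and chloro members have a halogen there, the methoxy member has an oxygen, and the methyl member has a carbon. The thienyl group on C9, the hydrogen on C10 and the carbonyl group of the bridge are the same in all four.

From the structures alone, one would have to rank the barriers by that group. The forecaster pictured the carbon ring at the transition state as already carrying much of the delocalization of the forming benzene ring. It reasoned that groups pushing electron density into that ring would lower the barrier, and that groups pulling density out would raise it. The forecaster reasoned that a large group on the bridgehead would gain relief on flattening into the ring, and that a small one would gain little. The forecaster expected that the methoxy group would give the lowest barrier because it would be the strongest donor through its lone pair and the largest group on C4. The methyl group should come next as a weak but steady donor. The forecaster expected that the chloro group would sit third because it would withdraw only moderately and would be large enough for some relief. The fluoro group should have the highest barrier because the forecaster thought it the strongest inductive withdrawer.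

Energies are given in electronic energy at ωB97M-V/def2-TZVP//B3LYP-D3(BJ)/def2-SVP in the gas phase, unless something else is named, and a barrier is counted from the reactant at its lowest located minimum. On the order of the four barriers, the blind forecast that the barriers would rise in the order the methoxy member, the methyl member, the chloro member and the fluoro member holds as far as the calculation tells them apart: in rising order of the barrier in electronic energy above the reactant at its lowest located minimum at ωB97M-V/def2-TZVP//B3LYP-D3(BJ)/def2-SVP in the gas phase: the methoxy member, 18.5 kcal/mol; the fluoro member, 19.6 kcal/mol, and the chloro member, 19.9 kcal/mol, and the methyl member, 20.4 kcal/mol, about the same. These values cover a range of 1.9 kcal/mol between the lowest and the highest value of the barrier in electronic energy above the reactant at its lowest located minimum at ωB97M-V/def2-TZVP//B3LYP-D3(BJ)/def2-SVP in the gas phase in the series.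

Which other quantity changes from member to member along with the barrier? Start with the whole reaction: in rising order of the reaction energy in electronic energy between the separate, relaxed molecules of the two sides at ωB97M-V/def2-TZVP//B3LYP-D3(BJ)/def2-SVP in the gas phase: the methoxy member, -47.7 kcal/mol, and the chloro member, -46.9 kcal/mol, and the fluoro member, -46.8 kcal/mol, about the same; the methyl member, -42.2 kcal/mol.

The next quantities belong to the transition state itself. The charges are IAO charges and the bond orders are of Wiberg's kind, in the IAO basis, at B3LYP-D3(BJ)/def2-SVP. How long are the two breaking bonds there? The calculation has 1.78 Å for C4-C8 and 1.89 Å for C10-O3 at the transition state of the fluoro member, beside 1.83 Å for C4-C8 and 1.87 Å for C10-O3 at the transition state of the chloro member. For the remaining pair, the optimised structures have 1.81 Å for C4-C8 and 1.85 Å for C10-O3 at the transition state of the methoxy member, and 1.79 Å for C4-C8 and 1.90 Å for C10-O3 at the transition state of the methyl member. At the transition state of the fluoro member, C10-O3 is further along than C4-C8, and C10-O3 is further along than C4-C8 at the transition state of the methyl member.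

Where does each saddle point stand on the path? Here the transition state of the fluoro member is early, and the transition state of the methyl member is early. Likewise the transition state of the methoxy member is early, while the transition state of the chloro member is central.

What do the charges on the reacting atoms look like at these saddle points? The carbon that carries the varied group shows 0.25 e on C4 at the transition state of the fluoro member, beside -0.04 e on C4 at the transition state of the chloro member. The remaining pair has 0.16 e on C4 at the transition state of the methoxy member and -0.02 e on C4 at the transition state of the methyl member. The carbonyl carbon of the departing bridge shows 0.51 e on C8 at the transition state of the fluoro member, beside 0.52 e on C8 at the transition state of the chloro member. For the same atom the calculation has 0.50 e on C8 at the transition state of the methoxy member and 0.52 e on C8 at the transition state of the methyl member. The bridgehead that carries the hydrogen shows 0.06 e on C10 at the transition state of the fluoro member, beside 0.06 e on C10 at the transition state of the chloro member. That carbon has 0.06 e on C10 at the transition state of the methoxy member and 0.06 e on C10 at the transition state of the methyl member.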